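Look at the two molecules as drawn before you think about any energy. The first, `[CH:1]#[N+:8][CH2-:5]`, is a chain of three heavy atoms: C1 carries one hydrogen, N8 in the middle carries the formal positive charge, and the methylene carbon C5 carries the formal negative charge. The second, `[CH2:2]=[C:3](C)N(C)C(C)=O`, has a carbon-carbon double bond. What sits on its two ends? C2 is a plain methylene end. C3 bears a methyl group and the nitrogen of an N-methyl acetamide group. In the product `CC(=O)N(C)[C@:3]1(C)[CH2:2][CH:1]=[N:8][CH2:5]1` you find a five-membered ring. C1-C2 forms and C5-C3 forms, and C3 ends up with four different neighbours that are not hydrogen.

How high would you place the climb from the structures alone? The forecaster reasoned that this kind of dipole is very reactive, so that the barrier should be low. It thought the amide nitrogen would make the alkene a poor electronic partner for a dipole that should act mainly as a nucleophile. It also expected the two substituents on C3 to push the barrier up somewhat. For the reaction energy the forecaster argued that no bond breaks while two sigma bonds are made, so a strong release of energy was expected. The forecaster judged that the quaternary carbon would take a bit away from that release.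

Now you need a convention for the energies: the level is ωB97M-V/def2-TZVP//B3LYP-D3(BJ)/def2-SVP in the gas phase and the energies are given in electronic energy, unless something else is named; a barrier is counted from the separated molecules. For this saddle point the calculation gives an 11.0 kcal/mol barrier in electronic energy above the separated molecules at ωB97M-V/def2-TZVP//B3LYP-D3(BJ)/def2-SVP in the gas phase. On the height of the climb, the blind forecast of 9.0 kcal/mol for the barrier in electronic energy above the separated molecules at ωB97M-V/def2-TZVP//B3LYP-D3(BJ)/def2-SVP in the gas phase came out 2.0 kcal/mol too low, which counts as a hit. The two sides of the reaction are separated by a -72.9 kcal/mol reaction energy in electronic energy between the separate, relaxed molecules of the two sides at ωB97M-V/def2-TZVP//B3LYP-D3(BJ)/def2-SVP in the gas phase. The blind forecast of -62.0 kcal/mol for the reaction energy in electronic energy between the separate, relaxed molecules of the two sides at ωB97M-V/def2-TZVP//B3LYP-D3(BJ)/def2-SVP in the gas phase came out 10.9 kcal/mol too high.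

Is that one barrier the only number this saddle point can carry? Change the level alone: keeping the structures of the saddle point and of the minima on both sides as B3LYP-D3(BJ)/def2-SVP gave them, the barrier in electronic energy above the separated molecules in the gas phase is 7.8 kcal/mol at B3LYP-D3(BJ)/def2-SVP, 10.2 kcal/mol at B3LYP-D3(BJ)/def2-TZVP, 7.3 kcal/mol at M06-2X/6-31G(d), 10.8 kcal/mol at M06-2X/def2-TZVP and 11.0 kcal/mol at ωB97M-V/def2-TZVP. Take the shifts one at a time. To begin, set against B3LYP-D3(BJ)/def2-SVP, B3LYP-D3(BJ)/def2-TZVP//B3LYP-D3(BJ)/def2-SVP raises the barrier, counted from the separated molecules, by 2.4 kcal/mol, both in electronic energy in the gas phase. Next, set against B3LYP-D3(BJ)/def2-SVP, M06-2X/6-31G(d)//B3LYP-D3(BJ)/def2-SVP moves the barrier, counted from the separated molecules, by 0.6 kcal/mol, which counts as about the same, both in electronic energy in the gas phase. Finally, set against B3LYP-D3(BJ)/def2-SVP, M06-2X/def2-TZVP//B3LYP-D3(BJ)/def2-SVP raises the barrier, counted from the separated molecules, by 3.0 kcal/mol, both in electronic energy in the gas phase.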